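What changes, atom by atom, when this amine borane meets this ketone, and what does the calculation say about the two sides?

Start from the drawing, where the reacting atoms carry labels: `[BH3-:9][NH3+:7].FC(F)(F)[C:4](c1ccoc1)=[O:1]>>[BH2:9][NH2:7].FC(F)(F)[C@H:4](c1ccoc1)[OH:1]`.

As drawn, from left to right, this step is a transfer of two hydrogens from an amine borane to a carbonyl group.

Begin with what sits at those atoms. On the left, the carbonyl carbon C4 carries a trifluoromethyl group and a furan ring, attached through a ring carbon one atom removed from the ring oxygen. C4 is double-bonded to O1. The other molecule on the left is the amine borane, a boron-nitrogen unit with a formal minus charge on B9 and a formal plus charge on N7. Among the three hydrogens on B9 is H9, and among the three on N7 is H7.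

The right side also holds two molecules. One is an alcohol, and the other is an uncharged boron-nitrogen molecule with two hydrogens on B9 and two on N7.

Between the two sides, two bonds break, B9-H9 and H7-N7. Two bonds form, H9-C4 and H7-O1. The hydrogen from boron is the one that ends on carbon, and the hydrogen from nitrogen is the one that ends on oxygen. C4-O1 drops to a single bond, and O1 becomes the hydroxyl oxygen of the alcohol. C4 now bears four different groups and is drawn as a stereocentre of one defined handedness.

Geometries, harmonic frequencies and energies are all computed at B3LYP-D3(BJ)/def2-SVP in the gas phase; the class is one in which two molecules become two others; both reaction energies are differences between the separate, relaxed molecules of the two sides, product side less reactant side.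

For this step the calculation gives a reaction energy of -22.0 kcal/mol in electronic energy and of -20.9 kcal/mol with zero-point energy: its correction is +1.1 kcal/mol.

Zero-point energy is what vibrations hold even at absolute zero: the correction is the product side's zero-point energy less the reactant side's.

Class aside, over 2,071 computed steps in which two molecules become two others, none larger than 23 non-hydrogen atoms, around a median of +1.2 kcal/mol, four in five of the corrections lie from -0.2 kcal/mol to +1.8 kcal/mol; a step of an unknown class can go by this: add 1.2 kcal/mol to its electronic reaction energy, give or take 1.4 kcal/mol. A step run backwards has the opposite correction, though, so that estimate holds only for steps like those counted.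

Among 296 counted steps of this class the median correction is +1.7 kcal/mol; +1.1 kcal/mol to +2.2 kcal/mol holds four in five; the step told here stands at the lower end of that range.

The reaction energy with zero-point energy of a further step of this class is estimated by its electronic reaction energy plus 1.7 kcal/mol, the margin being 0.6 kcal/mol, that range's farthest reach from its median; both margins are on the correction between the two kinds of energy, neither on the level's own error.

Here the rule by the count of molecules yields -20.8 kcal/mol and the calculation -20.9 kcal/mol: a gap of 0.1 kcal/mol, inside that rule's margin of 1.4 kcal/mol.

By the class's rule the estimate is -22.0 kcal/mol plus 1.7 kcal/mol, or -20.3 kcal/mol: a gap of 0.6 kcal/mol to the computed -20.9 kcal/mol, inside that rule's margin of 0.6 kcal/mol; the nearer estimate is the coarser one.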